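Student: If you see only the drawn structures of this step, how close can you get to its barrier and to the look of its transition state?

Let us begin with what the forecaster could see. It had the reaction, `CC1(C)[O:2][CH2:7]1>>CC1(C)[O+:2]=[C-:7]1.[H][H]`, and the list of bonds that change. It had no energy, no length and no bond order from any calculation. The reactant `CC1(C)[CH2:7][O:2]1` is a ring of three atoms, one of them oxygen, with two methyl groups on one ring carbon. The other ring carbon, C7, carries the two hydrogens H7a and H7b and is bonded to O2. Between reactant and products, C7-H7a breaks, C7-H7b breaks, and H7a-H7b forms. The products are `CC1(C)[C-:7]=[O+:2]1` and `[H][H]`. In the drawn product C7 has only two neighbours, and C7-O2 rises to a double bond with formal charges on both atoms.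

Now the reasoning. The forecaster reasoned that giving up two bonds from carbon to hydrogen for one bond between the hydrogens should cost a great deal of energy. It thought that donation from the lone pair on O2 would help the divalent C7, but that the three-membered ring would limit this help. The forecaster assumed that the back reaction, in which the divalent carbon inserts into the hydrogen molecule, would have a barrier of its own. The forward barrier was expected to be that reverse barrier stacked upon the cost of the reaction. The forecaster judged that the two methyl groups should change little.

On the geometry, the forecaster argued that so costly a step should have a late transition state, with the hydrogen molecule almost made and sitting on C7. It expected H7a-H7b to be stretched somewhat beyond its length in the hydrogen molecule. The forecaster pictured the hydrogen pair lying side-on to C7, so that one hydrogen would stay near the carbon and the other would be much more distant. It could not tell from the labels which hydrogen would be which, and it guessed that H7a would be the departed one, with C7-H7a well stretched.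

Bond orders (Wiberg, IAO basis) and IAO charges are ours, at B3LYP-D3(BJ)/def2-SVP on the geometries of the data set of Grambow, Pattanaik and Green, as is any energy named at that level. The saddle point and the energies at ωB97X-D3/def2-TZVP are that set's own: enthalpies in the gas phase, each side as the set optimised it, the molecules of a side together as one complex. The set checked that the motion of the imaginary mode fits the bonds that change, and it reports no path followed down from the saddle point.

Take the geometry of the three reacting atoms as the opening question. In the optimised structures we find C7-H7a measuring 1.09 Å in the reactant and C7-H7b measuring 1.09 Å. The new bond has H7a-H7b measuring 0.94 Å at the transition state, against H7a-H7b measuring 0.75 Å in the products' complex. For this distance, the blind forecast of 0.90 Å for H7a-H7b at the transition state came out 0.04 Å too short, which counts as a hit. The saddle point then has C7-H7a measuring 1.59 Å. The forecast of 1.60 Å for C7-H7a came out 0.01 Å too long, which counts as a hit. As for the two bonds from C7 to hydrogen side by side: C7-H7b at the transition state, 1.21 Å, is shorter than C7-H7a, 1.59 Å. Their bond orders tell it this way: the bond order of C7-H7a at the transition state, 0.57, and that of C7-H7b, 0.60, are about the same. The motion at the saddle point carries a single imaginary frequency of 1184i cm-1.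

How high does the step stand? The data set has a reaction energy of 65.6 kcal/mol. For the back reaction there is a 24.2 kcal/mol reverse barrier above the products' complex. The forward climb comes out as a barrier above the reactant that comes to 89.8 kcal/mol. Against that number, the blind forecast of 106.0 kcal/mol for the barrier came out 16.2 kcal/mol too high.

What remains is how far the bonds have come at the saddle point. Bond by bond, H7a-H7b stands at 32% of its change in bond order at the transition state, and C7-H7a stands at 40% of its change in bond order. For the third bond, C7-H7b stands at 37% of its change in bond order. Across the set, on average the three forming and breaking bonds stand at 36% of their change in bond order. On the position of the saddle point, the blind forecast that the transition state would be late does not hold: the transition state is early.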